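Notes on this step, for when I come back to it. Read off the drawing, `O=S(=O)(c1ccccc1)[CH:4]=[N+:1]=[N-:7].C/[CH:8]=[CH:3]\C=O>>C[C@H:8]1[N:7]=[N:1][C@@H:4](S(=O)(=O)c2ccccc2)[C@H:3]1C=O`, the groups around the reacting atoms are these. C4 carries one hydrogen and the phenylsulfonyl group, and it is bonded to N1, with N7 at the end of the chain; N1 carries the formal plus charge and N7 the formal minus charge. On the other partner, C3 and C8 share the double bond, C3 carries the aldehyde group and C8 carries the methyl group. Two bonds form, C4-C3 and N7-C8. C3-C8 drops to a single bond, and so does C4-N1. The drawn product has a ring of five atoms: C3, C4, N1, N7 and C8.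

As drawn, from left to right, this step is a 1,3-dipolar cycloaddition of a diazo compound to an alkene.

The saddle point and the minima on both sides were optimised at B3LYP-D3(BJ)/def2-SVP, and every other level here is a single point on those geometries. At the saddle point the reacting atoms form a ring of five atoms, s-cis: the aldehyde oxygen lies on the same side of its bond to C3 as the double bond C3-C8. How high is the barrier at each level, and what does leaving the geometry's own level do to it? What does the reaction energy come to at each level?

Convention for all of this: the level is B3LYP-D3(BJ)/def2-SVP in the gas phase and the energies are given in electronic energy, unless something else is named; a barrier is counted from the separated molecules.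

Shifts go down before the barriers. Taking one functional after another on a shared basis set, in electronic energy in the gas phase, the change from B3LYP-D3(BJ)/def2-SVP to M06-2X/def2-TZVP//B3LYP-D3(BJ)/def2-SVP raises the barrier, counted from the separated molecules, by 8.4 kcal/mol. For the second functional, in electronic energy in the gas phase, the change from B3LYP-D3(BJ)/def2-SVP to ωB97M-V/def2-TZVP//B3LYP-D3(BJ)/def2-SVP raises the barrier, counted from the separated molecules, by 7.0 kcal/mol. For the third, in electronic energy in the gas phase, the change from B3LYP-D3(BJ)/def2-SVP to ωB97X-D/def2-TZVP//B3LYP-D3(BJ)/def2-SVP raises the barrier, counted from the separated molecules, by 9.6 kcal/mol. With that functional on another basis set, in electronic energy in the gas phase, the change from B3LYP-D3(BJ)/def2-SVP to ωB97X-D/6-311+G(d,p)//B3LYP-D3(BJ)/def2-SVP raises the barrier, counted from the separated molecules, by 5.5 kcal/mol.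

Now the barriers, in that order. The saddle point starts with a 9.5 kcal/mol barrier in electronic energy above the separated molecules at B3LYP-D3(BJ)/def2-SVP in the gas phase. The calculation then gives a 17.9 kcal/mol barrier in electronic energy above the separated molecules at M06-2X/def2-TZVP//B3LYP-D3(BJ)/def2-SVP in the gas phase. Next stands a 16.5 kcal/mol barrier in electronic energy above the separated molecules at ωB97M-V/def2-TZVP//B3LYP-D3(BJ)/def2-SVP in the gas phase. After that comes a 19.0 kcal/mol barrier in electronic energy above the separated molecules at ωB97X-D/def2-TZVP//B3LYP-D3(BJ)/def2-SVP in the gas phase. The basis-set swap leaves a 15.0 kcal/mol barrier in electronic energy above the separated molecules at ωB97X-D/6-311+G(d,p)//B3LYP-D3(BJ)/def2-SVP in the gas phase.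

Now the two ends of the path, same order. The geometry's own level has a -33.7 kcal/mol reaction energy in electronic energy between the separate, relaxed molecules of the two sides at B3LYP-D3(BJ)/def2-SVP in the gas phase. The single points bring a -33.2 kcal/mol reaction energy in electronic energy between the separate, relaxed molecules of the two sides at M06-2X/def2-TZVP//B3LYP-D3(BJ)/def2-SVP in the gas phase and a -36.4 kcal/mol reaction energy in electronic energy between the separate, relaxed molecules of the two sides at ωB97M-V/def2-TZVP//B3LYP-D3(BJ)/def2-SVP in the gas phase. Last come a -32.9 kcal/mol reaction energy in electronic energy between the separate, relaxed molecules of the two sides at ωB97X-D/def2-TZVP//B3LYP-D3(BJ)/def2-SVP in the gas phase and a -38.1 kcal/mol reaction energy in electronic energy between the separate, relaxed molecules of the two sides at ωB97X-D/6-311+G(d,p)//B3LYP-D3(BJ)/def2-SVP in the gas phase.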